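How do the bonds change in `FC(F)(F)O[C:7](/[CH:4]=[CH:1]/CCC[CH:2]=[CH2:9])=[CH2:5]>>FC(F)(F)O[C:7]1=[CH:4][C@@H:1]2CCC[C@@H:2]2[CH2:9][CH2:5]1`, and how high is its barrier?

As drawn, from left to right, this step is an intramolecular Diels-Alder reaction.

Two new bonds have to be made: C1-C2 and C5-C9. Nothing has to leave, since the reactant and the product are isomers, and the remaining changes are changes of bond order. C4-C7 rises to a double bond. C1-C4 drops to a single bond, C7-C5 drops to a single bond, and C2-C9 drops to a single bond.

Now look at what sits on these atoms in the reactant. The chain C5, C7, C4, C1 is a diene: C7-C5 and C1-C4 are its two double bonds, and C4-C7 is the single bond between them as drawn. C5 is a methylene end. C7 carries the trifluoromethoxy group through its oxygen, while C4 and C1 bear one hydrogen each. C1-C4 is drawn trans, with C7 on one side and the tether on the other. That tether is three methylene groups, and it links C1 to C2. C2-C9 is the other reacting double bond, at the end of the chain: C2 bears one hydrogen, and C9 is a second methylene end. Both reacting parts therefore belong to one molecule.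

The product has two new rings. C1-C2 and C5-C9 close a six-membered ring of C1, C2, C9, C5, C7 and C4, and C1-C2 also closes a five-membered ring with the tether, so the two rings share that bond. C7 keeps the trifluoromethoxy group and now stands in the ring's double bond to C4, which bears one hydrogen. C1 and C2 each bear one hydrogen and are now stereocentres, and C5 and C9 each bear two hydrogens.

B3LYP-D3(BJ)/def2-SVP for energies, geometries and harmonic frequencies alike, an ideal gas at 298.15 K and 1 atm; in this class one molecule passes through the saddle point, and barriers count from the reactant at its lowest located minimum. The Gibbs free energy of activation is the electronic barrier plus the changes in zero-point energy and thermal enthalpy, plus the entropy term, which is minus the temperature times the change in entropy. In electronic energy 21.3 kcal/mol, in free energy 26.1 kcal/mol: this reaction's correction comes to +4.8 kcal/mol. One molecule keeps its translation and nearly all its rotation: the entropy term alone comes to +5.4 kcal/mol. 338 reactions counted for the class: a median correction of +4.1 kcal/mol, four in five between +2.8 kcal/mol and +5.1 kcal/mol; here it lies inside that range. Adding 4.1 kcal/mol to the electronic barrier of each of these reactions gave the one in free energy to within 1.3 kcal/mol in at least four cases in five: the margin to keep. Here: 21.3 kcal/mol plus 4.1 kcal/mol makes 25.4 kcal/mol, against 26.1 kcal/mol computed: 0.7 kcal/mol apart, inside the margin.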